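Note to self: start with the reacting atoms and what hangs on them, straight from the drawing: `C[C:8]#[N+:3][CH2-:4].CC/[CH:9]=[CH:6]/[N+](=O)[O-]>>CC[C@@H:9]1[CH2:4][N:3]=[C:8](C)[C@H:6]1[N+](=O)[O-]`. As drawn, from left to right, this step is a 1,3-dipolar cycloaddition of a nitrile ylide to an alkene.

The left partner has C8, N3 and C4 in a row. C8 carries a methyl group, has no hydrogen, and is drawn triple-bonded to N3. N3 has the formal plus charge. C4, a methylene end with two hydrogens, has the formal minus charge. The right partner is the nitroalkene, with a double bond between C9 and C6. C9 carries an ethyl group and one hydrogen. C6 carries the nitro group and one hydrogen, and the nitrogen of that group is bonded directly to this reacting carbon. The formal charges inside the nitro group are its own, separate from those at N3 and C4. Ethyl and nitro are drawn trans across the double bond.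

Now the pairing. C8, the methyl-bearing end of the ylide, bonds to C6, the nitro-bearing carbon: C8-C6 forms. C4, the methylene end, bonds to C9, the ethyl-bearing carbon: C4-C9 forms. Two bonds form and none breaks. C6-C9 drops to a single bond.

What is new in the product is a five-membered ring of C4, N3, C8, C6 and C9. The formal charges at N3 and C4 are gone: N3 is a neutral ring nitrogen with a double bond to C8, which still bears its methyl group. C6 and C9 are now stereocentres, each drawn with a defined configuration, and they keep the nitro and ethyl groups.

Electronic energies in the gas phase, barriers from the complex of the two partners; both levels on geometries from B3LYP-D3(BJ)/def2-SVP. The barriers here count from the complex to which the two molecules first bind: at B3LYP-D3(BJ)/def2-SVP it lies 7.5 kcal/mol below them, and from them the barrier would read -4.5 kcal/mol, a negative number. One caution: in a basis of this size each partner borrows the other's basis functions once the two are close, which lowers the complex and the transition state by a few kcal/mol against the separated molecules (basis-set superposition). At B3LYP-D3(BJ)/def2-SVP this step's barrier is 3.0 kcal/mol, at ωB97M-V/def2-TZVP 4.7 kcal/mol: a move by +1.7 kcal/mol. Among the 193 steps of its class computed alike the median move is +1.3 kcal/mol; between +0.5 kcal/mol and +1.9 kcal/mol lie eight of ten: this step lies inside that span. What to allow for on a next step of this class computed alike: 0.8 kcal/mol around the barrier at B3LYP-D3(BJ)/def2-SVP with the class's median added, as in eight of ten or more of these steps. For this step the sum is 4.3 kcal/mol and the barrier at ωB97M-V/def2-TZVP 4.7 kcal/mol: 0.4 kcal/mol apart, within the allowance; taken as it is, the barrier at B3LYP-D3(BJ)/def2-SVP misses that at ωB97M-V/def2-TZVP by 1.7 kcal/mol; this step is itself among the 193 steps counted.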